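In `c1coc(C[C:5]#[CH:1])n1.C[S:4][OH:6]>>C[S@:4](/[CH:1]=[CH:5]/Cc1ncco1)=[O:6]`, the bonds to be made are C5-H6 and C1-S4, and the bond to be broken is O6-H6. As drawn, from left to right, this step is a syn addition of a sulfenic acid to an alkyne over five centres, giving the vinyl sulfoxide. The alkyne `[CH:1]#[C:5]Cc1ncco1` is terminal: C1 carries one hydrogen and is triple-bonded to C5. C5 carries a methylene group, which links it to the carbon that stands between oxygen and nitrogen in a five-membered oxazole ring. The sulfenic acid `C[S:4][OH:6]` has a methyl group on S4, a single bond from S4 to O6, and H6 on O6. H6 passes from O6 to C5, and S4 attaches to the terminal carbon C1. In the product `C[S@@:4](=[O:6])/[CH:1]=[CH:5]/Cc1ncco1`, C1 bears S4 and its one hydrogen, and C5 bears the former H6 and the methylene group. The C5-C1 bond, triple in the alkyne, is drawn double, with S4 and the methylene group trans across it. O6 is now double-bonded to S4, and S4 is drawn as a stereocentre. In this class two molecules meet at the saddle point; level, geometries and harmonic frequencies: B3LYP-D3(BJ)/def2-SVP, gas phase; both barriers count from the separated molecules. Vibrations keep half a quantum each even at absolute zero: the zero-point energy; its change on the way to the saddle point goes into the barrier. This step's barrier: 8.6 kcal/mol in electronic energy, 7.6 kcal/mol with zero-point energy; the correction is -1.0 kcal/mol. A median correction of -1.3 kcal/mol comes from 338 counted steps of the class; the range -1.6 kcal/mol to -0.7 kcal/mol covers four of five; the step told here lies inside that range. On a further step of the class take 1.3 kcal/mol off the electronic barrier and keep a margin of 0.6 kcal/mol: that held in at least four of five counted steps. Here: 7.3 kcal/mol with the median correction, 7.6 kcal/mol by the calculation: 0.3 kcal/mol apart, inside the margin.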